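The alkyne `[CH:2]#[C:1]COC(C)(C)C` is terminal: C2 carries a single hydrogen, and C1 carries a methylene group that leads through an oxygen to a tert-butyl group. The sulfenic acid `C[S:7][OH:5]` has a methyl group on S7, and S7 is joined to O5, which holds H5. The product `C[S@:7](=[O:5])/[CH:2]=[CH:1]/COC(C)(C)C` has S7 on C2, still with its methyl group and now with O5 drawn on it by a double bond, and it has the former H5 on C1. With labels, the whole step is drawn as `CC(C)(C)OC[C:1]#[CH:2].C[S:7][OH:5]>>CC(C)(C)OC/[CH:1]=[CH:2]/[S@:7](C)=[O:5]`. Two bonds form, C1-H5 and C2-S7, and one breaks, O5-H5. C1-C2 is drawn triple on the left and double on the right.

The step drawn here, read from left to right, is a syn addition of a sulfenic acid to an alkyne over five centres, giving the vinyl sulfoxide.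

The forecaster pictured sulfur adding to C2 and H5 moving to C1 in one motion. That motion would pass through one transition state with no intermediate. The forecaster reasoned that C2-S7 would change before C1-H5 because sulfur would be the better nucleophile and the O5-H5 bond would be strong and polar. The transition state was expected to sit near the middle of the path. The forecaster judged that mild heating would be enough to cross the barrier.

For the numbers along the path, barriers are counted from the complex of the two partners; unless something else is named they are given in electronic energy, in the gas phase, at B3LYP-D3(BJ)/def2-SVP. Throughout, bond orders are Wiberg bond orders in the IAO basis.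

The bonds to watch are C1-H5, C2-S7 and O5-H5: at 2% of the stretch of the path in which the bonds change the electronic energy at B3LYP-D3(BJ)/def2-SVP in the gas phase is 12.5 kcal/mol above the complex of the two partners, with C1-H5 at 1.94 Å (bond order 0.07), C2-S7 at 2.70 Å (0.11), O5-H5 at 0.99 Å (0.79).

Where does the transition state lie? The transition state comes at 41% of the stretch of the path in which the bonds change. The blind forecast that the transition state would be central does not hold: judged by how far the bond changes have come, the transition state is early.

How high is the climb to it? The calculation gives a barrier in electronic energy above the complex of the two partners at ωB97M-V/def2-TZVP//B3LYP-D3(BJ)/def2-SVP in the gas phase that comes to 22.5 kcal/mol. The path itself has a barrier in electronic energy above the complex of the two partners at B3LYP-D3(BJ)/def2-SVP in the gas phase that comes to 21.5 kcal/mol. The blind forecast of 23.0 kcal/mol for the barrier in electronic energy above the complex of the two partners at B3LYP-D3(BJ)/def2-SVP in the gas phase lies 1.5 kcal/mol over the calculated value and counts as a hit.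

How many stages does the path have? The blind forecast that the path would run in one stage holds: the path has a single stage.

How do the three bonds compare along the path? C2-S7 is half changed at 41% of the stretch of the path in which the bonds change, C1-H5 is half changed at 43% of that stretch, and O5-H5 is half changed at 44% of that stretch. At the transition state, C2-S7 is further along than O5-H5. The blind forecast that C2-S7 would change before C1-H5 along the path stays open: the calculation does not settle it.

Now look again at C1-H5, C2-S7 and O5-H5: at 100% of the stretch of the path in which the bonds change the electronic energy at B3LYP-D3(BJ)/def2-SVP in the gas phase is 4.5 kcal/mol below the complex of the two partners, with C1-H5 at 1.10 Å (bond order 0.86), C2-S7 at 1.86 Å (0.84), O5-H5 at 1.91 Å (0.06). At 100% of that stretch the path is not yet at its end: the energy there lies 7.2 kcal/mol above the minimum at the product end of the path. The step has a reaction energy of -11.7 kcal/mol in electronic energy between the minima at the two ends of the path at B3LYP-D3(BJ)/def2-SVP in the gas phase. The def2-SVP basis is too small for the bonds of oxidised sulfur. This step's reaction energy is better taken from ωB97M-V/def2-TZVP, which on the same geometries gives -21.9 kcal/mol.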